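In `N#CC[C:7]1=[CH:9][CH2:1][O:3][C:2](=O)[CH2:5]1` a cyanomethyl group sits on C7, which is bonded to the methylene carbon C5 and to C9, a ring carbon with one hydrogen; the carbonyl carbon C2 carries the ring oxygen O3 and an oxygen of its own. The other side of the step holds `N#CC[C:7]([CH:9]=[CH2:1])=[CH2:5]` and `O=[C:2]=[O:3]`. As drawn, from left to right, this step is a retro-hetero-Diels-Alder loss of carbon dioxide from a 3,6-dihydro-2-pyranone to a diene.

The reactant is a six-membered cyclic ester with one ring double bond, between C7 and C9. Two bonds break: C5-C2 and C1-O3. The two fragments separate as two molecules, and no bond forms between atoms that were apart in the reactant. C5-C7 rises to a double bond, C9-C1 rises to a double bond, and C7-C9 drops to a single bond. O3-C2 also rises to a double bond, and C2 leaves with both of its oxygens as carbon dioxide. C1 and C5 are both methylene carbons, and each becomes a terminal methylene end of the open-chain diene, whose four diene carbons run C5, C7, C9, C1, with the cyanomethyl group on the inner carbon C7.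

Each reaction energy is taken between the separate, relaxed molecules of the two sides; the geometries come from B3LYP-D3(BJ)/def2-SVP and stay the same at both levels; all energies are electronic energies in the gas phase. For this step the calculation gives a reaction energy of -1.7 kcal/mol at B3LYP/def2-SVP and of 2.0 kcal/mol at B3LYP-D3(BJ)/def2-SVP, a shift of +3.7 kcal/mol; so the reaction energy changes sign with the level. Over 492 counted steps of this class, the shift has a median of +4.3 kcal/mol, eight of ten from +3.6 kcal/mol to +5.9 kcal/mol; among those counted, this step lies inside that span. For a further step in this class, add 4.3 kcal/mol to its reaction energy at B3LYP/def2-SVP to estimate the one at B3LYP-D3(BJ)/def2-SVP, allowing 1.6 kcal/mol (how far that span reaches from its median); it is the shift's spread that the margin measures: how near either level comes to the true value is another matter. For this step the rule yields -1.7 kcal/mol plus 4.3 kcal/mol, that is 2.6 kcal/mol; the calculation at B3LYP-D3(BJ)/def2-SVP has 2.0 kcal/mol, a gap of 0.6 kcal/mol, inside the margin.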